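Start with the drawing: `CC(=O)N/[C:2](=[CH:3]\CCC[CH:8]=[CH2:9])[CH:6]=[CH2:4]>>CC(=O)N[C:2]1=[CH:6][CH2:4][CH2:9][C@@H:8]2CCC[C@@H:3]21`. The nitrogen of the acetamide group sits on C2, an inner carbon of the four-carbon run C3, C2, C6, C4. C3 carries a chain of three methylene groups, and that chain ends at C8, which is double-bonded to the methylene end C9. C4 is also a methylene end. Two bonds must form, C3-C8 and C4-C9. C3-C8 closes a five-membered ring through the three methylene groups. C4-C9 closes a six-membered ring made of C2, C6, C4, C9, C8 and C3. C2-C6 rises to a double bond, and C3-C2, C6-C4 and C8-C9 each drop to a single bond.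

The step drawn here, read from left to right, is an intramolecular Diels-Alder reaction.

How high is the barrier, what is the energy change for the step, and how far do those numbers differ from level to level? The saddle point and the minima on both sides were optimised at B3LYP-D3(BJ)/def2-SVP, and each other level here is a single point on those structures. Unless something else is named, an energy here is an electronic energy at B3LYP-D3(BJ)/def2-SVP in the gas phase, and a barrier is counted from the minimum at the reactant end of the path.

The calculation arrives at a 19.6 kcal/mol barrier in electronic energy above the minimum at the reactant end of the path at B3LYP-D3(BJ)/def2-SVP in the gas phase. For the step as a whole there is a -34.7 kcal/mol reaction energy in electronic energy between the minima at the two ends of the path at B3LYP-D3(BJ)/def2-SVP in the gas phase.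

Now change the basis set alone, keeping the same functional, which brings a 19.5 kcal/mol barrier in electronic energy above the minimum at the reactant end of the path at B3LYP-D3(BJ)/6-31G(d)//B3LYP-D3(BJ)/def2-SVP in the gas phase. Beside it stands a -34.2 kcal/mol reaction energy in electronic energy between the minima at the two ends of the path at B3LYP-D3(BJ)/6-31G(d)//B3LYP-D3(BJ)/def2-SVP in the gas phase. Set against B3LYP-D3(BJ)/def2-SVP, B3LYP-D3(BJ)/6-31G(d)//B3LYP-D3(BJ)/def2-SVP moves the barrier, counted from the minimum at the reactant end of the path, by 0.1 kcal/mol, which counts as about the same, both in electronic energy in the gas phase.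

Going back to the basis set of the optimisation, a change of functional yields a 17.8 kcal/mol barrier in electronic energy above the minimum at the reactant end of the path at PBE0-D3(BJ)/def2-SVP//B3LYP-D3(BJ)/def2-SVP in the gas phase. The product end comes out at a -45.3 kcal/mol reaction energy in electronic energy between the minima at the two ends of the path at PBE0-D3(BJ)/def2-SVP//B3LYP-D3(BJ)/def2-SVP in the gas phase. Set against B3LYP-D3(BJ)/def2-SVP, PBE0-D3(BJ)/def2-SVP//B3LYP-D3(BJ)/def2-SVP lowers the barrier, counted from the minimum at the reactant end of the path, by 1.9 kcal/mol, both in electronic energy in the gas phase.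

A third functional on that basis set brings a 23.6 kcal/mol barrier in electronic energy above the minimum at the reactant end of the path at ωB97X-D/def2-SVP//B3LYP-D3(BJ)/def2-SVP in the gas phase. With it goes a -42.1 kcal/mol reaction energy in electronic energy between the minima at the two ends of the path at ωB97X-D/def2-SVP//B3LYP-D3(BJ)/def2-SVP in the gas phase. Set against B3LYP-D3(BJ)/def2-SVP, ωB97X-D/def2-SVP//B3LYP-D3(BJ)/def2-SVP raises the barrier, counted from the minimum at the reactant end of the path, by 4.0 kcal/mol, both in electronic energy in the gas phase.

That third functional on a different basis set has a 24.9 kcal/mol barrier in electronic energy above the minimum at the reactant end of the path at ωB97X-D/6-311+G(d,p)//B3LYP-D3(BJ)/def2-SVP in the gas phase. For the whole step this level has a -37.3 kcal/mol reaction energy in electronic energy between the minima at the two ends of the path at ωB97X-D/6-311+G(d,p)//B3LYP-D3(BJ)/def2-SVP in the gas phase. Set against B3LYP-D3(BJ)/def2-SVP, ωB97X-D/6-311+G(d,p)//B3LYP-D3(BJ)/def2-SVP raises the barrier, counted from the minimum at the reactant end of the path, by 5.3 kcal/mol, both in electronic energy in the gas phase.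

The remaining functional, on that same basis set, stands at a 23.0 kcal/mol barrier in electronic energy above the minimum at the reactant end of the path at M06-2X/6-311+G(d,p)//B3LYP-D3(BJ)/def2-SVP in the gas phase. Its figure for the step is a -35.2 kcal/mol reaction energy in electronic energy between the minima at the two ends of the path at M06-2X/6-311+G(d,p)//B3LYP-D3(BJ)/def2-SVP in the gas phase. Set against B3LYP-D3(BJ)/def2-SVP, M06-2X/6-311+G(d,p)//B3LYP-D3(BJ)/def2-SVP raises the barrier, counted from the minimum at the reactant end of the path, by 3.3 kcal/mol, both in electronic energy in the gas phase.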